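Start with the drawing: `CC[C:3](=[CH2:7])[N-:8][N+:6]#[C:2]c1ccccc1>>CC[C:3]1=[N:8][N:6]=[C:2](c2ccccc2)[CH2:7]1`. C2 carries a phenyl group and is triply bonded to N6, which bears the positive charge. N8 bears the negative charge and links N6 to C3. C3 carries an ethyl group and is double-bonded to the methylene end, C7.

The two ends of this chain are C2 and C7. The new bond C2-C7 forms, C2-N6 drops to a double bond, C3-C7 drops to a single bond, and N8-C3 rises to a double bond. The product holds a five-membered ring. The step drawn here, read from left to right, is a 1,5-electrocyclisation of an N-vinyl nitrile imine.

How high is the barrier of this step, and does one number answer that? Which kind of energy is meant, and from which point is it counted? What follows is electronic energy at ωB97M-V/def2-TZVP on geometries from B3LYP-D3(BJ)/def2-SVP in the gas phase wherever nothing else is named, with each barrier counted from the reactant at its lowest located minimum. Here the calculation gives a barrier of 13.5 kcal/mol in electronic energy above the reactant at its lowest located minimum at ωB97M-V/def2-TZVP//B3LYP-D3(BJ)/def2-SVP in the gas phase.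

What happens to that number once the vibrations of the molecule enter? The step then has a barrier of 12.8 kcal/mol in electronic energy with zero-point energy above the reactant at its lowest located minimum at ωB97M-V/def2-TZVP//B3LYP-D3(BJ)/def2-SVP in the gas phase.

Enthalpy is the next kind of energy. The step now has a barrier of 12.2 kcal/mol in enthalpy above the reactant at its lowest located minimum at ωB97M-V/def2-TZVP//B3LYP-D3(BJ)/def2-SVP in the gas phase. At the geometry level, going from electronic energy to enthalpy at B3LYP-D3(BJ)/def2-SVP in the gas phase lowers the barrier, counted from the reactant at its lowest located minimum, by 1.3 kcal/mol.

And the free energy? In the harmonic treatment, the step has a barrier of 14.0 kcal/mol in free energy (harmonic, 1 atm) above the reactant at its lowest located minimum at ωB97M-V/def2-TZVP//B3LYP-D3(BJ)/def2-SVP in the gas phase.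

How much of this depends on the softest vibrations? The treatment after Grimme gives each vibration an entropy between that of a harmonic oscillator and that of a free rotor, closer to the rotor the softer the vibration, while zero-point energy and enthalpy stay harmonic. Treated this way, the step has a barrier of 13.6 kcal/mol in free energy (low modes after Grimme, 1 atm) above the reactant at its lowest located minimum at ωB97M-V/def2-TZVP//B3LYP-D3(BJ)/def2-SVP in the gas phase.

What remains among the kinds of energy is the standard state. With the standard state changed, the harmonic treatment gives a barrier of 14.0 kcal/mol in free energy (harmonic, 1 M) above the reactant at its lowest located minimum at ωB97M-V/def2-TZVP//B3LYP-D3(BJ)/def2-SVP in the gas phase. The treatment after Grimme then gives a barrier of 13.6 kcal/mol in free energy (low modes after Grimme, 1 M) above the reactant at its lowest located minimum at ωB97M-V/def2-TZVP//B3LYP-D3(BJ)/def2-SVP in the gas phase.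

From where is the climb counted? One molecule stands on the left of the arrow, so no complex of two partners enters the count. The path has a minimum of its own at the reactant end, and counted from there the step has a barrier of 13.5 kcal/mol in electronic energy above the minimum at the reactant end of the path at ωB97M-V/def2-TZVP//B3LYP-D3(BJ)/def2-SVP in the gas phase.

Where does the step lead?

The step has a -51.2 kcal/mol reaction energy in electronic energy between the minima at the two ends of the path at ωB97M-V/def2-TZVP//B3LYP-D3(BJ)/def2-SVP in the gas phase.

The same path also has a -39.8 kcal/mol reaction energy in electronic energy between the minima at the two ends of the path at B3LYP-D3(BJ)/def2-SVP in the gas phase.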